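Start with me at the reactant end of the path, where you have the two partners as drawn: `c1coc([C:5]#[C:3][CH2:4][B:9]2OCCO2)c1.FC(F)[CH:7]=[O:2]>>FC(F)[C@H:7]([C:5](c1ccco1)=[C:3]=[CH2:4])[O:2][B:9]1OCCO1`. As drawn, from left to right, this step is a propargylboration of an aldehyde, in which the far end of the triple bond takes the carbonyl carbon over a ring of six.

Read the first partner atom by atom. What does C5 carry? The furan ring, and a triple bond to C3. C3 is joined to the methylene carbon C4, and C4 holds the boron atom B9, which belongs to a five-membered ring with two oxygens and two carbons. Now the second partner, an aldehyde: C7 is the carbonyl carbon, double bonded to O2, and it bears the difluoromethyl group.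

Now hold that against the other side of the arrow. What has to change? Two bonds form, C5-C7 and B9-O2, and one breaks, C4-B9. So B9 trades C4 for O2 as its partner, while C7 gains C5. You can also see that C3-C4 rises to a double bond and O2-C7 drops to a single bond, and that C5-C3 is drawn double on the right. The furan ring and the boron ring stand unchanged in the drawing.

For the path itself you need numbers, so fix their meaning now. The bond orders are of Wiberg's kind, in the IAO basis. Unless something else is named, an energy here is an electronic energy at B3LYP-D3(BJ)/def2-SVP in the gas phase and a barrier is counted from the complex of the two partners.

Now put your eye on B9, on C4 and on the pair C5 and C7. At 50% of the stretch of the path in which the bonds change, the electronic energy at B3LYP-D3(BJ)/def2-SVP in the gas phase is 10.7 kcal/mol above the complex of the two partners, with C5-C7 at 2.40 Å (bond order 0.18), B9-O2 at 1.57 Å (0.64), C4-B9 at 1.70 Å (0.71).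

Where does the transition state lie? The transition state lies at 59% of the stretch of the path in which the bonds change. How high is it? At that saddle point the calculation gives a barrier of 11.5 kcal/mol at B3LYP-D3(BJ)/def2-SVP in the gas phase, in electronic energy, above the complex of the two partners. Beside it stands a barrier of 14.1 kcal/mol at ωB97M-V/def2-TZVP//B3LYP-D3(BJ)/def2-SVP in the gas phase, in electronic energy, above the complex of the two partners. How far have the bonds moved there? At the transition state the three forming and breaking bonds stand, on average, at 43% of their change in bond order; under 40% counts as early and over 60% as late, so it is central; the per cent of the stretch measures something else, the place on the way.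

Do the bonds change together or one after the other? Along the path C5-C7 lags behind B9-O2, and along the path C4-B9 lags behind B9-O2. Along the path C4-B9 and C5-C7 change together. In numbers, B9-O2 is half changed at 41% of the stretch of the path in which the bonds change, C5-C7 is half changed at 67% of that stretch, and C4-B9 is half changed at 66% of that stretch. The path has a single stage.

Now read C5-C7, B9-O2 and C4-B9 once again. At 100% of the stretch of the path in which the bonds change, the electronic energy at B3LYP-D3(BJ)/def2-SVP in the gas phase is 19.6 kcal/mol below the complex of the two partners, with C5-C7 at 1.57 Å (bond order 0.90), B9-O2 at 1.36 Å (1.09), C4-B9 at 2.53 Å (0.06). At 100% of that stretch the path is not yet at its end: the energy there lies 18.1 kcal/mol above the minimum at the product end of the path. In the calculation the step has a -37.7 kcal/mol reaction energy at B3LYP-D3(BJ)/def2-SVP in the gas phase, in electronic energy, between the minima at the two ends of the path.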